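I start at the reactant end of the path, before any bond has started to change. The step as drawn is `O=[N+]([O-])c1ccc([C@@H:7]([CH:4]=[CH2:6])[O:1][C:2](C(Cl)(Cl)Cl)=[NH:5])cc1>>O=[N+]([O-])c1ccc(/[CH:7]=[CH:4]/[CH2:6][NH:5][C:2](C(Cl)(Cl)Cl)=[O:1])cc1`. As drawn, from left to right, this step is a [3,3]-sigmatropic rearrangement of an allylic imidate to an amide (the Overman type).

I read the left side atom by atom. C7 carries one hydrogen, O1, the alkene carbon C4 and a benzene ring with a nitro group at the opposite ring position. C4 is double-bonded to the terminal carbon C6. O1 links C7 to C2. C2 bears the trichloromethyl group and is double-bonded to N5, and N5 holds one hydrogen. That gives me a chain: N5, C2, O1, C7, C4, C6. Six atoms, with N5 and C6 at its two ends. I write that down.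

Now the right side. C6 is bonded to N5, so the two ends of my chain have met. C7 is double-bonded to C4, and that double bond is drawn trans. C2 carries O1 as a carbonyl oxygen. C7 is a stereocentre on the left side; on the right side it is part of the double bond.

I commit to the list. N5-C6 forms. O1-C7 breaks. C2-O1 rises to a double bond. N5-C2 drops to a single bond. C7-C4 rises to a double bond. C4-C6 drops to a single bond. The nitro-bearing ring and the trichloromethyl group keep their bonds as drawn.

The drawing has taken me this far. The energies and the sequence of the changes are still open. I fix my terms now. Energies are given in electronic energy at B3LYP-D3(BJ)/def2-SVP in the gas phase, unless something else is named, and a barrier is counted from the minimum at the reactant end of the path. Bond orders are Wiberg bond orders in the IAO basis.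

I walk the path. My eyes go to N5 and C6, then to O1 and C7. At 24% of the stretch of the path in which the bonds change the electronic energy at B3LYP-D3(BJ)/def2-SVP in the gas phase is 24.3 kcal/mol above the minimum at the reactant end of the path, with N5-C6 at 2.52 Å (bond order 0.10), O1-C7 at 1.80 Å (0.57).

Where does the transition state lie? The transition state lies at 40% of the stretch of the path in which the bonds change. The reacting atoms form a ring of six atoms there, a chair.

How high does it stand? The calculation gives a barrier in electronic energy above the minimum at the reactant end of the path at B3LYP-D3(BJ)/def2-SVP in the gas phase that comes to 26.6 kcal/mol. Right beside it stands a barrier in electronic energy above the minimum at the reactant end of the path at ωB97M-V/def2-TZVP//B3LYP-D3(BJ)/def2-SVP in the gas phase that comes to 33.6 kcal/mol.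

Do N5-C6 and O1-C7 change together or one after the other? Along the path O1-C7 changes before N5-C6. Along the path the bonds change in one stage.

I go on along the path and look again at N5-C6 and O1-C7. At 97% of the stretch of the path in which the bonds change the electronic energy at B3LYP-D3(BJ)/def2-SVP in the gas phase is 0.3 kcal/mol below the minimum at the reactant end of the path, with N5-C6 at 1.54 Å (bond order 0.91), O1-C7 at 2.43 Å (0.03). The point at 97% of that stretch is not the path's end: its energy stands 23.9 kcal/mol above the minimum at the product end of the path. In the calculation, the step as a whole carries a reaction energy in electronic energy between the minima at the two ends of the path at B3LYP-D3(BJ)/def2-SVP in the gas phase that comes to -24.2 kcal/mol.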